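Which bonds are made and broken in this step, between which atoms, and what stands at those atoms? The groups can be read from the reaction as drawn, `CN1[CH2:6][C:3](C(F)(F)F)=[C:4](C)[CH2:1]1>>Cn1[cH:6][c:3](C(F)(F)F)[c:4](C)[cH:1]1.[H][H]`: C1 and C6 are ring methylene carbons, each bonded to the ring nitrogen, which bears a methyl group; C6 is next to C3, which bears the trifluoromethyl group, and C1 is next to C4, which bears a methyl group.

The step drawn here, read from left to right, is a loss of dihydrogen from a five-membered ring (a 1,4-elimination across the ring).

The reactant, `C[C:4]1=[C:3](C(F)(F)F)[CH2:6]N(C)[CH2:1]1`, is a five-membered ring of four carbons and one nitrogen, with its one ring double bond between C3 and C4. The product side holds two molecules: the pyrrole `C[c:4]1[cH:1]n(C)[cH:6][c:3]1C(F)(F)F` and dihydrogen, `[H][H]`. No atom carries a formal charge on either side. The two hydrogens that are lost stand on different carbons: H6 on C6 and H1 on C1. Each of these carbons has two hydrogens in the reactant and one in the pyrrole. C6-H6 breaks and C1-H1 breaks, so two bonds break. The one new bond is H6-H1, and it belongs to the dihydrogen molecule. Within the ring, as drawn, C6-C3 rises to a double bond and C4-C1 rises to a double bond, while C3-C4 drops to a single bond.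

The two reaction energies told here are taken between the separate, relaxed molecules of the two sides, as the product side's energy less the reactant side's; geometries, harmonic frequencies and energies are all computed at B3LYP-D3(BJ)/def2-SVP in the gas phase; the class is one in which one molecule becomes two; 298.15 K, every species an ideal gas at 1 atm. This step's reaction energy is 3.7 kcal/mol in electronic energy and -11.1 kcal/mol in free energy: a correction of -14.8 kcal/mol. -9.0 kcal/mol is the entropy term by itself: splitting one molecule into two trades vibration for translation and rotation; the rest of the correction, -5.8 kcal/mol, is zero-point energy and thermal enthalpy. Over all 8,144 computed steps in which one molecule becomes two, whatever their class, none larger than 24 non-hydrogen atoms, the middle one of the corrections is -15.1 kcal/mol; four in five stay between -17.1 kcal/mol and -13.3 kcal/mol; for a step whose class is not counted, that gives: electronic reaction energy less 15.1 kcal/mol, margin 2.0 kcal/mol. That margin comes from the steps counted, most of which lose a small molecule, and does not hold for every class: many steps that split a molecule take off about 18 kcal/mol. Among 210 counted steps of this class the median correction is -14.7 kcal/mol; -15.8 kcal/mol to -14.0 kcal/mol holds four in five; this step lies inside that range. With the class known, take 14.7 kcal/mol off a further step's electronic reaction energy to get the one in free energy, with a margin of 1.1 kcal/mol (how far that range reaches from its median); it is the correction's spread that the margin measures: how accurate the reaction energy is at this level is another matter. On this step, by the count of molecules alone, 3.7 kcal/mol less 15.1 kcal/mol gives -11.4 kcal/mol, 0.3 kcal/mol from the computed -11.1 kcal/mol: inside the count's margin of 2.0 kcal/mol. With the class's median instead, 3.7 kcal/mol less 14.7 kcal/mol makes -11.0 kcal/mol, 0.1 kcal/mol away from the computed -11.1 kcal/mol, inside the class's margin of 1.1 kcal/mol; here the class's rule comes nearer.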